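One bond forms and one breaks in `Cl[C:6][CH2:2]c1ccncc1>>Cl/[CH:6]=[CH:2]/c1ccncc1`: H2-C6 forms, H2-C2 breaks. I read the atoms one by one. C6 carries the chlorine and, on the left, no hydrogen. C2 carries the six-membered ring with its one nitrogen, and on the left it holds two hydrogens, H2 among them. So H2 moves across to the neighbouring carbon. C2-C6 is drawn single on the left and double on the right, so it gains double-bond character. The step drawn here, read from left to right, is a 1,2-shift of hydrogen in a singlet carbene.

Two questions stand open. How high is the climb to the saddle point? And how many numbers can carry the name barrier for that one saddle point?

I need a reference number, and I commit to it now. What follows is electronic energy at ωB97M-V/def2-TZVP on geometries from B3LYP-D3(BJ)/def2-SVP in the gas phase, with each barrier counted from the reactant at its lowest located minimum, wherever nothing else is named. For this saddle point the calculation has a barrier of 9.2 kcal/mol at ωB97M-V/def2-TZVP//B3LYP-D3(BJ)/def2-SVP in the gas phase, in electronic energy, above the reactant at its lowest located minimum.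

Now I walk through the kinds of energy, one at a time. Zero-point energy comes next, and the step has a barrier of 7.3 kcal/mol at ωB97M-V/def2-TZVP//B3LYP-D3(BJ)/def2-SVP in the gas phase, in electronic energy with zero-point energy, above the reactant at its lowest located minimum. Enthalpy is my next stop, with a barrier of 7.0 kcal/mol at ωB97M-V/def2-TZVP//B3LYP-D3(BJ)/def2-SVP in the gas phase, in enthalpy, above the reactant at its lowest located minimum. I check both moves at the level of the geometries too. At B3LYP-D3(BJ)/def2-SVP in the gas phase, electronic energy with zero-point energy in place of electronic energy lowers the barrier, counted from the reactant at its lowest located minimum, by 1.9 kcal/mol. At B3LYP-D3(BJ)/def2-SVP in the gas phase, enthalpy in place of electronic energy lowers the barrier, counted from the reactant at its lowest located minimum, by 2.2 kcal/mol.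

The free energy of activation is the difference in Gibbs free energy between the saddle point and the reactant, the quantity that a rate expression takes into its exponent. The harmonic treatment comes in here, and the saddle point stands at a barrier of 8.4 kcal/mol at ωB97M-V/def2-TZVP//B3LYP-D3(BJ)/def2-SVP in the gas phase, in free energy (harmonic, 1 atm), above the reactant at its lowest located minimum. I swap the treatment of the low modes, and the step shows a barrier of 7.7 kcal/mol at ωB97M-V/def2-TZVP//B3LYP-D3(BJ)/def2-SVP in the gas phase, in free energy (low modes after Grimme, 1 atm), above the reactant at its lowest located minimum. The standard state is my last switch. For the harmonic case I write down a barrier of 8.4 kcal/mol at ωB97M-V/def2-TZVP//B3LYP-D3(BJ)/def2-SVP in the gas phase, in free energy (harmonic, 1 M), above the reactant at its lowest located minimum. For the other case I write down a barrier of 7.7 kcal/mol at ωB97M-V/def2-TZVP//B3LYP-D3(BJ)/def2-SVP in the gas phase, in free energy (low modes after Grimme, 1 M), above the reactant at its lowest located minimum.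

Now I hold the geometries still and change the level. One set of structures, the saddle point and the minima on both sides as optimised at B3LYP-D3(BJ)/def2-SVP, gives a barrier in electronic energy above the reactant at its lowest located minimum in the gas phase of 9.6 kcal/mol at B3LYP-D3(BJ)/def2-SVP, 7.9 kcal/mol at M06-2X/6-311+G(d,p), 8.0 kcal/mol at M06-2X/def2-TZVP and 9.2 kcal/mol at ωB97M-V/def2-TZVP. I take each new level against the level of the geometries. Here, going from B3LYP-D3(BJ)/def2-SVP to M06-2X/6-311+G(d,p)//B3LYP-D3(BJ)/def2-SVP, in electronic energy in the gas phase, lowers the barrier, counted from the reactant at its lowest located minimum, by 1.7 kcal/mol. Next, going from B3LYP-D3(BJ)/def2-SVP to M06-2X/def2-TZVP//B3LYP-D3(BJ)/def2-SVP, in electronic energy in the gas phase, lowers the barrier, counted from the reactant at its lowest located minimum, by 1.6 kcal/mol.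

Last come the solvent shifts, and I take one solvent at a time. The polar one comes in two models. At B3LYP-D3(BJ)/def2-SVP, in electronic energy, a conductor-like polarizable continuum model of acetonitrile in place of the gas phase moves the barrier, counted from the reactant at its lowest located minimum, by 0.3 kcal/mol: the two values count as about the same. At B3LYP-D3(BJ)/def2-SVP, in electronic energy, the SMD (solvation model based on density) continuum model of acetonitrile in place of the gas phase lowers the barrier, counted from the reactant at its lowest located minimum, by 1.3 kcal/mol. The other solvent gets the same pair of treatments. At B3LYP-D3(BJ)/def2-SVP, in electronic energy, a conductor-like polarizable continuum model of toluene in place of the gas phase moves the barrier, counted from the reactant at its lowest located minimum, by 0.1 kcal/mol: the two values count as about the same. At B3LYP-D3(BJ)/def2-SVP, in electronic energy, the SMD (solvation model based on density) continuum model of toluene in place of the gas phase moves the barrier, counted from the reactant at its lowest located minimum, by 1.0 kcal/mol: the two values count as about the same.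

That leaves the end of the path, the product `Cl/C=C/c1ccncc1`. The step has a -64.7 kcal/mol reaction energy at B3LYP-D3(BJ)/def2-SVP in the gas phase, in electronic energy, between the minima at the two ends of the path. It also has a -59.8 kcal/mol reaction energy at ωB97M-V/def2-TZVP//B3LYP-D3(BJ)/def2-SVP in the gas phase, in electronic energy, between the minima at the two ends of the path.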